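What can be read off the drawing alone? The reactant `[H]/N=C/C/[C:9](=[N:8]/[H])[N:7](C)[CH3:3]` carries on C9 three things: the imine nitrogen N8 with its hydrogen H8, the amine nitrogen N7, and a methylene group that leads on to a second imine. N7 bears two methyl groups; one of them holds C3 and its hydrogen H3. The products are the nitrile `[H]/N=C/C[C:9]#[N:8]`, the imine `[CH2:3]=[N:7]C` and dihydrogen `[H][H]`. To get there, H8-H3 forms, while C3-H3 breaks, N8-H8 breaks and N7-C9 breaks. C3-N7 rises to a double bond, and N8 ends in a triple bond to C9. The reacting atoms H8, N8, C9, N7, C3 and H3 close a ring of six atoms at the transition state. The remote imine takes no part in any of these changes as drawn.

What would one expect from this much? The forecaster reasoned that pushing dihydrogen out of such a loop should be costly, since two bonds to hydrogen would be traded for one between the two hydrogens. It thought that the exchange of an amidine for a nitrile, an imine and dihydrogen would run against the energy, so the saddle point should lie toward the product side. The forecaster argued that N7-C9 should be strengthened by conjugation within the amidine, so that N8-H8 would give way before it. The forecaster pictured hydrogen motion followed by separation of the heavy atoms, which would make the path one of two stages.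

Before any of this can be tested, the conventions have to be known. On energies: unless something else is named, an energy here is an electronic energy at B3LYP-D3(BJ)/def2-SVP in the gas phase, and a barrier is counted from the minimum at the reactant end of the path. On the measure of bonding, the bond orders are of Wiberg's kind, in the IAO basis.

Where do the four bonds of the loop stand in the opening part of the stretch, and what does that place cost? In the calculation, 26% into the stretch of the path in which the bonds change, the electronic energy at B3LYP-D3(BJ)/def2-SVP in the gas phase stands at 35.2 kcal/mol above the minimum at the reactant end of the path; H8-H3 is 1.59 Å long (bond order 0.02), C3-H3 is 1.12 Å long (0.91), N7-C9 is 1.81 Å long (0.79), N8-H8 is 1.03 Å long (0.87).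

The next thing to look at is the product side of the stretch, where the question is what remains of the bonds to H8 and H3 and of the link between N7 and C9. There, 76% into that stretch the energy stands at 70.2 kcal/mol; H8-H3 is 0.78 Å long (bond order 0.83), C3-H3 is 2.02 Å long (0.06), N7-C9 is 2.10 Å long (0.20), N8-H8 is 1.74 Å long (0.11).

Between these two places lies the top. Its position has to be asked for directly: the transition state comes at 58% of the stretch of the path in which the bonds change. The blind forecast that the transition state would be late holds: judged by how far the bond changes have come, the transition state is late.

How high is that top? The path itself has a barrier in electronic energy above the minimum at the reactant end of the path at B3LYP-D3(BJ)/def2-SVP in the gas phase that comes to 77.1 kcal/mol. A single-point energy on the same geometries yields a barrier in electronic energy above the minimum at the reactant end of the path at ωB97M-V/def2-TZVP//B3LYP-D3(BJ)/def2-SVP in the gas phase that comes to 82.4 kcal/mol. As for the height, the blind forecast of 68.0 kcal/mol for the barrier in electronic energy above the minimum at the reactant end of the path at B3LYP-D3(BJ)/def2-SVP in the gas phase lies 9.1 kcal/mol under the calculated value.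

Do the two bonds that release the hydrogens move separately? The computed bond orders say that along the path C3-H3 and N8-H8 change together.

And the heavy-atom bond against the bond from N8 to H8? At the transition state, N7-C9 and N8-H8 are about equally far along. On the sequence of these two: the blind forecast that N8-H8 would change before N7-C9 along the path meets numbers that point both ways: N7-C9 is ahead in the opening part of the stretch, while N8-H8 has the lower bond order on the product side, and neither leads by enough on every measure for a firm call.

That leaves the form of the path as a whole. The forecast that the path would run in two stages does not hold: the path has a single stage.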